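At the saddle point of `C[C:3](=[CH2:5])[O:9][CH2:4]/[CH:8]=[CH:2]/CC#N>>C[C:3]([CH2:5][C@@H:2](CC#N)[CH:8]=[CH2:4])=[O:9]` the reacting atoms form a ring of six atoms, running C5, C3, O9, C4, C8, C2, and the shape of this ring is a boat. The left side of the reaction is an open chain, an allyl vinyl ether, and the step is a Claisen rearrangement. C3 carries a methyl group, a double bond to the methylene end C5 and a single bond to O9. On its other side O9 is joined to the methylene carbon C4. C4 is joined to C8, and C8 is doubly bonded to C2. C2 bears a cyanomethyl group, a methylene carbon with the cyano group on it. Counting along the chain from C5 leads through the ether oxygen to C2, and these two end atoms are the pair between which the new carbon-carbon bond forms.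

The right side of the reaction holds no ether linkage. O9 is the oxygen of a ketone at C3, and C3 still bears its methyl group. C5 is the methylene link between this carbonyl carbon and C2. C2 is a stereocentre as drawn, bonded to hydrogen, C5, C8 and the cyanomethyl group. C8 and C4 make up a terminal vinyl group. One bond forms, one bond breaks, and two double bonds are drawn among the six atoms on each side of the reaction, in new positions. None of the changing bonds lies in the cyano group or the methyl group. The question now is how high the saddle point of this rearrangement stands.

Each number in a solvent rests on single points at the gas-phase geometries, in electronic energy at B3LYP-D3(BJ)/def2-SVP, and is set against the gas phase; the barrier is counted from the minimum at the reactant end of the path; up to 0.5 kcal/mol counts as about the same. In the calculation the rearrangement has a barrier of 29.0 kcal/mol in the gas phase. In the conductor-like model acetonitrile lowers the barrier by 1.2 kcal/mol and toluene lowers it by 0.6 kcal/mol. In SMD acetonitrile lowers the barrier by 0.9 kcal/mol and toluene lowers it by 0.3 kcal/mol: the second counts as about the same as in the gas phase. For each solvent the two continuum models, the conductor-like one and SMD, give barriers within 0.5 kcal/mol of each other. By charge is meant the IAO charge. The labelled atoms as drawn are the methylene end C5, the carbon C3, the ether oxygen O9, the methylene carbon C4 and the alkene carbons C8 and C2, and at them C5-C2 forms, O9-C4 breaks, C3-O9 rises to a double bond, C4-C8 rises to a double bond, C5-C3 drops to a single bond and C8-C2 drops to a single bond. Signs aside, the labelled atoms bear 0.17 e more charge at the transition state than at the reactant end of the path. In every 100 steps computed alike whose labelled atoms bear over 0.10 e more charge, signs aside, at the transition state, acetonitrile in the conductor-like model lowers the barrier in 64, raises it in 16 and leaves it about the same in 20: this step belongs to the 64 with the lower barrier; in SMD acetonitrile lowers this step's barrier.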